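The path starts at its reactant end, where every bond still stands as drawn on the left of `O=[C:9]=[CH:8]Br.O=[N+]([O-])c1cccc([CH:6]=[O:2])c1>>O=[N+]([O-])c1cccc([C@@H:6]2[C@H:8](Br)[C:9](=O)[O:2]2)c1`. The step drawn here, read from left to right, is a [2+2] cycloaddition of a ketene with a carbonyl compound to a beta-lactone.

The ketene is `O=[C:9]=[CH:8]Br`. Its central carbon C9 carries a doubly bonded oxygen on one side, is doubly bonded to C8 on the other, and bears no hydrogen. C8, the terminal carbon of the ketene, bears one bromine and one hydrogen. The carbonyl compound is `O=[N+]([O-])c1cccc([CH:6]=[O:2])c1`, an aromatic aldehyde. Its aldehyde carbon C6 bears one hydrogen, is doubly bonded to O2, and is attached directly to a benzene ring. O2 bears nothing beyond its bond to C6. The benzene ring carries a nitro group on the ring carbon meta to the one that holds C6.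

Of the four reacting atoms, C8 and C6 each bear a hydrogen, while C9 and O2 bear none. The bromine and the benzene ring are attached directly to reacting atoms, C8 and C6 respectively; the nitro group is attached to them only through the benzene ring.

Two bonds form in this step. C8-C6 is a new carbon-carbon bond, joining the brominated carbon of the ketene to the aldehyde carbon. C9-O2 is a new carbon-oxygen bond, joining the central carbon of the ketene to the aldehyde oxygen. C8-C9 drops to a single bond, and C6-O2 drops to a single bond. The carbon-bromine bond, the second oxygen on C9 and the nitro group appear unchanged on both sides of the drawing.

The product `O=[C:9]1[O:2][C@H:6](c2cccc([N+](=O)[O-])c2)[C@@H:8]1Br` holds a four-membered ring. Going round that ring, O2 is bonded to C6, C6 to C8, C8 to C9, and C9 back to O2. C9 is now the carbonyl carbon of the lactone and keeps its oxygen outside the ring. C8 stands between C9 and C6 and still bears the bromine and a hydrogen. C6 stands next to O2 and still bears the nitro-substituted benzene ring and a hydrogen. As drawn, C6 and C8 are both stereocentres.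

At B3LYP-D3(BJ)/def2-SVP in the gas phase: electronic energies, counted from the complex of the two partners; a bond's progress is the share made of its change in Wiberg bond order between the path's two ends. The barrier comes to 21.2 kcal/mol, the reaction energy to -25.1 kcal/mol. At the saddle point C8-C6 measures 2.43 Å (bond order 0.23) and C9-O2 measures 1.72 Å (bond order 0.49). At the saddle point the two forming bonds have come 35% of their way on the mean; its class, 342 steps computed alike, has a median of 34%, with eight of ten from 29% to 41%: this step lies inside that span. Of these steps the half with a reaction energy of -30.7 kcal/mol or under has its saddle points at a median of 32%, the other half at 36%: 4 points apart, the more downhill half the less far along, but step by step the tie is weak (a correlation of +0.33 between reaction energy and progress; under +0.50): in this class the two halves do not part clearly; this step is of the less downhill half. Its class beside two others computed alike, in the order of their median reaction energies; each gives that median and the median of how far the bonds have come at the saddle points: a 1,3-dipolar cycloaddition of a nitrile oxide to an alkene, 1,461 steps: -34.6 kcal/mol, 26%; this step's class, 342 steps: -30.7 kcal/mol, 34%; a 1,3-dipolar cycloaddition of nitrous oxide to an alkene, 71 steps: +0.9 kcal/mol, 42%. Eight of ten or more of the steps of this step's class keep within 7 points of its median; allow for as much on a next step of the class. At the more reliable ωB97M-V/def2-TZVP the median reaction energy for the 1,3-dipolar cycloaddition of a nitrile oxide to an alkene would be about -45 kcal/mol in place of -34.6 kcal/mol. At ωB97M-V/def2-TZVP the median reaction energy for the 1,3-dipolar cycloaddition of nitrous oxide to an alkene would be about -5 kcal/mol in place of +0.9 kcal/mol, so over half of the steps counted for it are downhill, not uphill.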